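Let us start with what is drawn. The methyl member is `C/[CH:1]=[CH:4]\N[CH:5]=[C:8]=O`, the amino member `N/[CH:1]=[CH:4]\N[CH:5]=[C:8]=O`. In both, a ketene unit, C5 and C8 with the oxygen on C8, hangs on a nitrogen, and the same nitrogen carries the alkene carbon C4. C4 is doubly bonded to C1. The group we vary sits directly on C1, an atom that receives a new bond. C1-C8 forms, C5-C4 forms, and the product, `C[C@@H:1]1[C:8](=O)[C@@H:5]2N[C@@H:4]21` for methyl, is a cyclobutanone fused to an aziridine. Everything apart from the group on C1 is the same in the two drawings.

What would one say from the drawings alone? The forecaster reasoned that C8 would act as the electrophilic centre and C1 as the attacking carbon. It reasoned that a methyl group should do little to the filled orbital of the alkene. An amino group, the forecaster argued, would feed its lone pair into the double bond, and the forecaster thought that the orbital gap to the ketene would then close up. The forecaster also thought that the lone pair would steady a polarised transition state. The forecaster expected the amino member to have the lower barrier, by a moderate margin.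

Before any energy goes on the board, our convention: what follows is electronic energy at ωB97M-V/def2-TZVP on geometries from B3LYP-D3(BJ)/def2-SVP in the gas phase wherever nothing else is named, with each barrier counted from the minimum at the reactant end of the path. On which member: the blind forecast that the amino member would have the lower barrier does not hold: the barrier in electronic energy above the minimum at the reactant end of the path at ωB97M-V/def2-TZVP//B3LYP-D3(BJ)/def2-SVP in the gas phase for the methyl member, 30.9 kcal/mol, is lower than that for the amino member, 35.4 kcal/mol. The blind forecast of 3.0 kcal/mol for the gap by which the amino member would lie below the other, both barriers taken in electronic energy above the minimum at the reactant end of the path at ωB97M-V/def2-TZVP//B3LYP-D3(BJ)/def2-SVP in the gas phase, came out 7.5 kcal/mol too large. Written as one difference, the barrier in electronic energy above the minimum at the reactant end of the path at ωB97M-V/def2-TZVP//B3LYP-D3(BJ)/def2-SVP in the gas phase of the amino member lies 4.5 kcal/mol above that of the methyl member.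

Now we look at the two saddle points, bond by bond. A word on language: by bond order is meant the Wiberg bond order in the IAO basis, at B3LYP-D3(BJ)/def2-SVP. The varied group stands on C1. We ask about C1-C8 at once, and the calculation finds that the share of its change in bond order that C1-C8 has made at the transition state of the methyl member, 59%, is smaller than that at the transition state of the amino member, 74%. For the other new bond, the share of its change in bond order that C5-C4 has made at the transition state of the amino member, 36%, is larger than that at the transition state of the methyl member, 28%. Within each member, at the transition state of the methyl member, C5-C4 is less advanced than C1-C8, and at the transition state of the amino member, C1-C8 is further along than C5-C4. As to place on the path, the transition state is central in both members.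

Next the distances. In the optimised structures C5-C4 at the transition state of the methyl member, 2.04 Å, and that bond at the transition state of the amino member, 2.01 Å, are about the same. At the carbon that bears the group, C1-C8 at the transition state of the methyl member, 1.85 Å, is longer than that bond at the transition state of the amino member, 1.73 Å. At the far end of the step, the reaction energy in electronic energy between the minima at the two ends of the path at ωB97M-V/def2-TZVP//B3LYP-D3(BJ)/def2-SVP in the gas phase for the amino member, 5.0 kcal/mol, is higher than that for the methyl member, 1.0 kcal/mol.

Which C1-C8 distance goes with which barrier in this pair?

In this pair the lower barrier in electronic energy above the minimum at the reactant end of the path at ωB97M-V/def2-TZVP//B3LYP-D3(BJ)/def2-SVP in the gas phase goes with the longer C1-C8 distance at the transition state.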